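`C/C(c1ccncc1)=[C:9]1/[CH2:1][C:4](=O)[O:7]1`

Which bonds have to break? Look at C1-C4 and O7-C9 in the reaction as drawn: `C/C(c1ccncc1)=[C:9]1/[CH2:1][C:4](=O)[O:7]1>>CC(c1ccncc1)=[C:9]=[CH2:1].O=[C:4]=[O:7]`. As drawn, from left to right, this step is a loss of carbon dioxide from a 4-alkylidene beta-lactone to an allene.

What do you have on the left? A four-membered ring runs through C9, C1, C4 and O7 in that order, closing from O7 back to C9. C1 is a methylene carbon and carries two hydrogens. C4 is a carbonyl carbon: besides O7 it bears a further oxygen through a double bond. And C9? It carries no hydrogen, and its double bond points out of the ring to a carbon bearing a methyl group and a pyridine ring, attached at the position opposite the nitrogen.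

What has to happen to reach the right side? C1-C4 breaks, and O7-C9 breaks. C1-C9 rises to a double bond, and C9 then stands between two double bonds, with the methylene end on one side and the carbon with the methyl group on the other. C4-O7 rises to a double bond, and you are looking at carbon dioxide, with C4 between its two oxygens.

Barriers are heights above the reactant at its lowest located minimum; nothing was optimised in a solvent model: the gas-phase geometries are kept, and the energy in such a model is computed on them as they are; all barriers rest on electronic energies from B3LYP-D3(BJ)/def2-SVP. For this step the calculation gives a barrier of 48.1 kcal/mol in the gas phase and of 46.4 kcal/mol in a conductor-like polarizable continuum model of acetonitrile: the change of medium shifts the barrier by -1.7 kcal/mol. With 60 steps of this class counted, eight of ten shifts lie from -3.6 kcal/mol to -0.5 kcal/mol, around a median of -2.1 kcal/mol; this step belongs to those counted and lies within that span. Turning to a further step of this class, its barrier in the gas phase less 2.1 kcal/mol stands for the one in the conductor-like model of acetonitrile, in most cases within 1.6 kcal/mol, the span's greatest distance from the median; the margin takes up the spread of the shift: how near a continuum model comes to a real solvent is another matter; more than half of the median shift is margin here (1.6 kcal/mol of 2.1 kcal/mol): the direction carries to a further step, the size much less so. Taking this step as the case, 48.1 kcal/mol less 2.1 kcal/mol is 46.0 kcal/mol; in the conductor-like model of acetonitrile the calculation finds 46.4 kcal/mol, so that 0.4 kcal/mol lies between the two, inside the margin; without the 2.1 kcal/mol of the rule the gap is 1.7 kcal/mol.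

How often such an estimate holds was counted on some computed cases of the class; for further cases it may hold less often.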